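`O=[C:7]1[O:3][C:5](O)(O)[O:4]1`

Two ring bonds have to go: C5-O4 breaks and C7-O3 breaks. No new bond forms. Nothing else is needed to take `O=[C:7]1[O:3][C:5](O)(O)[O:4]1` apart into `O[C:5](O)=[O:3]` and `O=[C:7]=[O:4]`.

Read the starting material as drawn. It is a ring of four atoms, C7, O3, C5 and O4, with the two carbons across from each other and an oxygen on either side. C7 carries a carbonyl oxygen outside the ring, and C5 carries two hydroxyl groups. Cut the two bonds named above and the ring falls into two pieces. O3 stays with C5, and C5-O3 rises to a double bond, which gives the carbonyl group of the piece that keeps both hydroxyl groups. O4 stays with C7, and C7-O4 rises to a double bond, so C7 ends up doubly bonded to two oxygens. At the saddle point the reacting atoms form a ring of four atoms, the same C7, O3, C5 and O4.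

For somebody who only wants to know whether this compound can be kept, the questions are plain ones. How high is the climb out of the starting minimum? How much energy comes back once the two fragments have parted? And how does the number differ when the level of theory is changed? The saddle point and the minima on either side of it were optimised at B3LYP-D3(BJ)/def2-SVP, and every other level is a single point on those structures.

A word on conventions comes before any energy: unless something else is named, an energy here is an electronic energy at B3LYP-D3(BJ)/def2-SVP in the gas phase, and a barrier is counted from the minimum at the reactant end of the path. For the ring opening the calculation gives a barrier of 10.3 kcal/mol in electronic energy above the minimum at the reactant end of the path at B3LYP-D3(BJ)/def2-SVP in the gas phase. The other end of the path comes with a reaction energy of -40.1 kcal/mol in electronic energy between the minima at the two ends of the path at B3LYP-D3(BJ)/def2-SVP in the gas phase.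

Now the same functional name without its dispersion term, same basis set. Here the computed values are a barrier of 10.6 kcal/mol in electronic energy above the minimum at the reactant end of the path at B3LYP/def2-SVP//B3LYP-D3(BJ)/def2-SVP in the gas phase and a reaction energy of -40.6 kcal/mol in electronic energy between the minima at the two ends of the path at B3LYP/def2-SVP//B3LYP-D3(BJ)/def2-SVP in the gas phase. Set against the geometry's own level, in electronic energy in the gas phase, the change from B3LYP-D3(BJ)/def2-SVP to B3LYP/def2-SVP//B3LYP-D3(BJ)/def2-SVP moves the barrier, counted from the minimum at the reactant end of the path, by 0.2 kcal/mol, which counts as about the same.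

Next in line are the two levels with the other basis set. One of them yields a barrier of 14.6 kcal/mol in electronic energy above the minimum at the reactant end of the path at M06-2X/def2-TZVP//B3LYP-D3(BJ)/def2-SVP in the gas phase, along with a reaction energy of -35.8 kcal/mol in electronic energy between the minima at the two ends of the path at M06-2X/def2-TZVP//B3LYP-D3(BJ)/def2-SVP in the gas phase. As for the shift, in electronic energy in the gas phase, the change from B3LYP-D3(BJ)/def2-SVP to M06-2X/def2-TZVP//B3LYP-D3(BJ)/def2-SVP raises the barrier, counted from the minimum at the reactant end of the path, by 4.3 kcal/mol.

The remaining level returns a barrier of 13.2 kcal/mol in electronic energy above the minimum at the reactant end of the path at ωB97M-V/def2-TZVP//B3LYP-D3(BJ)/def2-SVP in the gas phase, and with it a reaction energy of -35.8 kcal/mol in electronic energy between the minima at the two ends of the path at ωB97M-V/def2-TZVP//B3LYP-D3(BJ)/def2-SVP in the gas phase. Against the starting level, in electronic energy in the gas phase, the change from B3LYP-D3(BJ)/def2-SVP to ωB97M-V/def2-TZVP//B3LYP-D3(BJ)/def2-SVP raises the barrier, counted from the minimum at the reactant end of the path, by 2.9 kcal/mol.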